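Of the four ways to join `C=C/C=C/F` to `C=C(C=O)CC`, which one comes to the lowest barrier?

Start with the atoms. In the diene `F/[CH:7]=[CH:8]/[CH:6]=[CH2:3]` the fluorine stands on C7, C3 is the methylene end, and C6 and C8 are the two inner carbons. In `CC[C:1](C=O)=[CH2:9]` the double bond runs between C1 and C9; C1 carries both the ethyl group and the formyl group, and C9 is a methylene end.

Each end of the diene has to meet one end of that double bond, and there are two ways to pair them. One pairing makes C3-C9 and C7-C1: `F/[CH:7]=[CH:8]/[CH:6]=[CH2:3].CC[C:1](C=O)=[CH2:9]>>CC[C@:1]1(C=O)[C@H:7](F)[CH:8]=[CH:6][CH2:3][CH2:9]1`. The carbon with the fluorine ends up next to the carbon with the formyl group, and this is the ortho pairing. The other makes C3-C1 and C7-C9: `F/[CH:7]=[CH:8]/[CH:6]=[CH2:3].CC[C:1](C=O)=[CH2:9]>>CC[C@:1]1(C=O)[CH2:3][CH:6]=[CH:8][C@@H:7](F)[CH2:9]1`. This is the meta pairing, with C9 between those same two carbons.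

Either way two bonds form and a six-membered ring closes. C6-C8 rises to a double bond, while C3-C6, C8-C7 and C9-C1 each drop to a single bond. Each pairing then comes in two forms, named by the formyl group: endo when it points towards the diene's two inner carbons, exo when it points away from them. Four paths stand open, with four products: exo ortho `CC[C@@]1(C=O)CCC=C[C@H]1F`, endo meta `CC[C@]1(C=O)CC=C[C@@H](F)C1`, endo ortho `CC[C@]1(C=O)CCC=C[C@H]1F` and exo meta `CC[C@@]1(C=O)CC=C[C@@H](F)C1`.

For the bonds we need one yardstick: bond orders are Wiberg bond orders in the IAO basis, at B3LYP-D3(BJ)/def2-SVP. Three things are open. How high is each barrier? Does the pairing matter, or the choice of endo or exo? Which new bond has come further at each transition state?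

Take the exo ortho path. The optimised structure has C3-C9 at 2.05 Å and C7-C1 at 2.61 Å at the transition state of the exo ortho path. On average the two forming bonds stand at 33% of their change in bond order. For the energies, unless something else is named, an energy here is an electronic energy at ωB97M-V/def2-TZVP on geometries from B3LYP-D3(BJ)/def2-SVP in the gas phase and a barrier is counted from the separated molecules. This path comes to a barrier on the exo ortho path of 19.0 kcal/mol in electronic energy above the separated molecules at ωB97M-V/def2-TZVP//B3LYP-D3(BJ)/def2-SVP in the gas phase.

Now change the pairing and the form together, to the endo meta path. Here the calculation has C3-C1 at 2.53 Å and C7-C9 at 2.07 Å at the transition state of the endo meta path. On average the two forming bonds stand at 33% of their change in bond order. This path has a barrier on the endo meta path of 19.4 kcal/mol in electronic energy above the separated molecules at ωB97M-V/def2-TZVP//B3LYP-D3(BJ)/def2-SVP in the gas phase.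

The endo ortho path goes back to the ortho pairing and shows C3-C9 at 2.06 Å and C7-C1 at 2.60 Å at the transition state of the endo ortho path. On average the two forming bonds stand at 32% of their change in bond order. Its energy is a barrier on the endo ortho path of 18.5 kcal/mol in electronic energy above the separated molecules at ωB97M-V/def2-TZVP//B3LYP-D3(BJ)/def2-SVP in the gas phase.

The exo meta path completes the set, with C3-C1 at 2.53 Å and C7-C9 at 2.06 Å at the transition state of the exo meta path. On average the two forming bonds stand at 34% of their change in bond order. This path shows a barrier on the exo meta path of 19.8 kcal/mol in electronic energy above the separated molecules at ωB97M-V/def2-TZVP//B3LYP-D3(BJ)/def2-SVP in the gas phase.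

Now the barriers side by side. The barrier in electronic energy above the separated molecules at ωB97M-V/def2-TZVP//B3LYP-D3(BJ)/def2-SVP in the gas phase of the exo ortho path and that of the endo ortho path lie 0.5 kcal/mol apart, which counts as about the same. The endo ortho path and the exo ortho path lie too close to name a winner. Next, the endo meta path beside the endo ortho path: the barrier in electronic energy above the separated molecules at ωB97M-V/def2-TZVP//B3LYP-D3(BJ)/def2-SVP in the gas phase of the endo meta path and that of the endo ortho path lie 0.9 kcal/mol apart, which counts as about the same. For the exo meta path, going from the endo ortho path to the exo meta path raises the barrier in electronic energy above the separated molecules at ωB97M-V/def2-TZVP//B3LYP-D3(BJ)/def2-SVP in the gas phase by 1.3 kcal/mol, from 18.5 kcal/mol to 19.8 kcal/mol. Across the set the calculation finds a range of 1.3 kcal/mol between the lowest and the highest value of the barrier in electronic energy above the separated molecules at ωB97M-V/def2-TZVP//B3LYP-D3(BJ)/def2-SVP in the gas phase in the series.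

What differs at the transition states? Take the balance between the two new bonds: in rising order of the synchronicity at the transition state: the endo ortho path, 0.57, and the exo ortho path, 0.60, about the same; the endo meta path, 0.68, and the exo meta path, 0.70, about the same. On the ortho side, at the transition state of the exo ortho path, C3-C9 is further along than C7-C1, and at the transition state of the endo ortho path, C7-C1 is less advanced than C3-C9. On the meta side, C7-C9 is further along than C3-C1 at the transition state of the endo meta path, and at the transition state of the exo meta path, C3-C1 is less advanced than C7-C9.

Where along the way do these structures stand? The transition state is early in all four paths.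

Last come the four products: in rising order of the reaction energy in electronic energy between the separate, relaxed molecules of the two sides at ωB97M-V/def2-TZVP//B3LYP-D3(BJ)/def2-SVP in the gas phase: the exo meta path, -44.2 kcal/mol, and the exo ortho path, -44.1 kcal/mol, and the endo meta path, -43.8 kcal/mol, and the endo ortho path, -43.6 kcal/mol, about the same.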